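One new bond has to be made in `COc1cccc([C:4]#[N+:2][CH-:1][C:9](C(F)(F)F)=[O:8])c1>>COc1cccc(-[c:4]2[n:2][cH:1][c:9](C(F)(F)F)[o:8]2)c1`, and it is C4-O8. Nothing is drawn as breaking outright; the rest is a change of bond order along the chain. C1-C9 rises to a double bond. C9-O8 drops to a single bond. C4-N2 goes from the triple bond drawn on the left to the double bond of the ring on the right.

The step drawn here, read from left to right, is a ring closure of a C-acyl nitrile ylide to an oxazole.

Reading the left side atom by atom: the aryl ring with its methoxy group hangs on C4, C4 is triply bonded to N2, N2 carries the formal plus charge, C1 next to it carries the formal minus charge and one hydrogen, and C9 bears the trifluoromethyl group and the carbonyl oxygen O8. The chain runs C4, N2, C1, C9, O8, so joining its two ends closes a ring of five atoms. On the right the formal charges are gone, the aryl ring stays on C4, the trifluoromethyl group stays on C9, and C1 keeps its hydrogen.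

Open questions for this step. How high is the barrier from the open chain to the ring? How much energy separates the two ends? And how far do those numbers differ from one level to the next?

The saddle point and the minima on both sides were optimised at B3LYP-D3(BJ)/def2-SVP, and that is the level everything else gets set against. Every other level here is a single point on these optimised structures.

Ground rules for these notes: the level is B3LYP-D3(BJ)/def2-SVP in the gas phase, the energies are given in electronic energy and a barrier is counted from the reactant at its lowest located minimum, unless something else is named. The climb to the saddle point is computed as a barrier of 1.4 kcal/mol above the reactant at its lowest located minimum, in electronic energy at B3LYP-D3(BJ)/def2-SVP in the gas phase. Across the whole step the calculation finds a reaction energy of -38.1 kcal/mol between the reactant and the product, each at its lowest located minimum, in electronic energy at B3LYP-D3(BJ)/def2-SVP in the gas phase.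

Basis set next, functional unchanged: B3LYP-D3(BJ)/6-31G(d). This single point gives a barrier of 0.6 kcal/mol above the reactant at its lowest located minimum, in electronic energy at B3LYP-D3(BJ)/6-31G(d)//B3LYP-D3(BJ)/def2-SVP in the gas phase. For the two ends of the step it has a reaction energy of -40.0 kcal/mol between the reactant and the product, each at its lowest located minimum, in electronic energy at B3LYP-D3(BJ)/6-31G(d)//B3LYP-D3(BJ)/def2-SVP in the gas phase. Set against B3LYP-D3(BJ)/def2-SVP, B3LYP-D3(BJ)/6-31G(d)//B3LYP-D3(BJ)/def2-SVP moves the barrier, counted from the reactant at its lowest located minimum, by 0.8 kcal/mol: the two values count as about the same; both barriers are in electronic energy in the gas phase.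

Now both functional and basis set change, to M06-2X/6-311+G(d,p). Here the saddle point comes out at a barrier of 2.3 kcal/mol above the reactant at its lowest located minimum, in electronic energy at M06-2X/6-311+G(d,p)//B3LYP-D3(BJ)/def2-SVP in the gas phase. The ring closure as a whole carries a reaction energy of -43.1 kcal/mol between the reactant and the product, each at its lowest located minimum, in electronic energy at M06-2X/6-311+G(d,p)//B3LYP-D3(BJ)/def2-SVP in the gas phase. Set against B3LYP-D3(BJ)/def2-SVP, M06-2X/6-311+G(d,p)//B3LYP-D3(BJ)/def2-SVP moves the barrier, counted from the reactant at its lowest located minimum, by 0.9 kcal/mol: the two values count as about the same; both barriers are in electronic energy in the gas phase.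

Then back to the basis set of the optimisation, with another functional: ωB97X-D/def2-SVP. The single point on the saddle point yields a barrier of 1.6 kcal/mol above the reactant at its lowest located minimum, in electronic energy at ωB97X-D/def2-SVP//B3LYP-D3(BJ)/def2-SVP in the gas phase. For the full step I note a reaction energy of -45.4 kcal/mol between the reactant and the product, each at its lowest located minimum, in electronic energy at ωB97X-D/def2-SVP//B3LYP-D3(BJ)/def2-SVP in the gas phase. Set against B3LYP-D3(BJ)/def2-SVP, ωB97X-D/def2-SVP//B3LYP-D3(BJ)/def2-SVP moves the barrier, counted from the reactant at its lowest located minimum, by 0.2 kcal/mol: the two values count as about the same; both barriers are in electronic energy in the gas phase.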